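The question is which atoms of `[CH2:1]=[N+:6]=[N-:3].CC(C)/[CH:5]=[CH:2]/C>>CC(C)[C@H:5]1[CH2:1][N:6]=[N:3][C@@H:2]1C` become bonded, and what this step says for a further step of its class. The step drawn here, read from left to right, is a 1,3-dipolar cycloaddition of a diazo compound to an alkene.

C5 of the alkene carries an isopropyl group and one hydrogen, C2 carries a methyl group and one hydrogen, and the two groups are drawn trans across the C5-C2 double bond. The other partner is diazomethane: C1 is a methylene end, doubly bonded to N6, which bears the formal positive charge, while the terminal N3 bears the formal negative charge. The product side holds one molecule, a neutral ring of five atoms: C5, C1, N6, N3 and C2. C1-C5 forms and joins the methylene carbon to the carbon with the isopropyl group. N3-C2 forms and joins the terminal nitrogen to the carbon with the methyl group. C1-N6 drops to a single bond, and C5-C2 drops to a single bond. C5 and C2 are drawn as stereocentres. N6 and N3 carry no formal charge in the ring.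

The energies are electronic, in the gas phase; by reaction energy is meant the difference between the separate, relaxed molecules of the two sides; one set of geometries, optimised at B3LYP-D3(BJ)/def2-SVP, serves both levels. The reaction energy of this step is -26.6 kcal/mol at B3LYP/def2-SVP, -33.6 kcal/mol at B3LYP-D3(BJ)/def2-SVP, a shift of -7.0 kcal/mol. In this class, with 719 steps counted, the median shift is -7.8 kcal/mol, with eight of ten between -9.7 kcal/mol and -6.3 kcal/mol; among those counted, this step lies inside that span. As to a further step of the class, take 7.8 kcal/mol off its reaction energy at B3LYP/def2-SVP to estimate the one at B3LYP-D3(BJ)/def2-SVP; the margin is 1.9 kcal/mol (how far the span above reaches from its median); it is the shift's spread that the margin measures: how near either level comes to the true value is another matter. For this step the rule yields -26.6 kcal/mol less 7.8 kcal/mol, that is -34.4 kcal/mol; the calculation at B3LYP-D3(BJ)/def2-SVP has -33.6 kcal/mol, 0.8 kcal/mol away, inside the margin.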